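I look at the drawing before anything else: `Cl[C:2]([CH:8]=[CH2:9])=[CH2:6].N#C[C:3](C#N)=[CH2:4]>>N#C[C:3]1(C#N)[CH2:6][C:2](Cl)=[CH:8][CH2:9][CH2:4]1`. C2 carries the chlorine and sits between the methylene end C6 and C8. C8 is doubly bonded to C9, a second methylene end. In the other molecule, C3 carries two cyano groups and is doubly bonded to the methylene end C4. The chlorine stands on an inner carbon of the chain C6, C2, C8, C9. Both cyano groups stand on a reacting atom.

Two bonds form: C9-C4 and C6-C3. C2-C6 drops to a single bond. C9-C8 drops to a single bond. C4-C3 drops to a single bond. C8-C2 rises to a double bond. The two molecules become one, so a six-membered ring closes. As drawn, from left to right, this step is a Diels-Alder reaction.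

I go to the saddle point now. The reacting atoms there form a ring of six atoms. The saddle point and the minima on both sides were optimised at B3LYP-D3(BJ)/def2-SVP. Every other level is a single point on those geometries. So I have three questions. How high is the barrier at the geometry's own level? What do the other levels give? How far does each stand from the geometry's own level?

The setting, unless another is named: electronic energy, B3LYP-D3(BJ)/def2-SVP, the gas phase, with a barrier measured from the separated molecules.

I start at home, where the calculation finds a barrier of 9.3 kcal/mol in electronic energy above the separated molecules at B3LYP-D3(BJ)/def2-SVP in the gas phase. The first single point brings a barrier of 13.4 kcal/mol in electronic energy above the separated molecules at M06-2X/6-311+G(d,p)//B3LYP-D3(BJ)/def2-SVP in the gas phase. Then I change the basis set alone and get a barrier of 15.2 kcal/mol in electronic energy above the separated molecules at M06-2X/def2-TZVP//B3LYP-D3(BJ)/def2-SVP in the gas phase. The last level on my list gives a barrier of 7.4 kcal/mol in electronic energy above the separated molecules at PBE0-D3(BJ)/def2-SVP//B3LYP-D3(BJ)/def2-SVP in the gas phase.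

Now the energy between the two sides of the reaction. I begin with a reaction energy that comes to -44.6 kcal/mol in electronic energy between the separate, relaxed molecules of the two sides at B3LYP-D3(BJ)/def2-SVP in the gas phase. Next I note a reaction energy that comes to -47.8 kcal/mol in electronic energy between the separate, relaxed molecules of the two sides at M06-2X/6-311+G(d,p)//B3LYP-D3(BJ)/def2-SVP in the gas phase. The following single point has a reaction energy that comes to -45.4 kcal/mol in electronic energy between the separate, relaxed molecules of the two sides at M06-2X/def2-TZVP//B3LYP-D3(BJ)/def2-SVP in the gas phase. I close this list with a reaction energy that comes to -55.1 kcal/mol in electronic energy between the separate, relaxed molecules of the two sides at PBE0-D3(BJ)/def2-SVP//B3LYP-D3(BJ)/def2-SVP in the gas phase.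

Now I measure each single-point barrier against the geometry's own level. I take the levels in the same order. For the first one, from B3LYP-D3(BJ)/def2-SVP to M06-2X/6-311+G(d,p)//B3LYP-D3(BJ)/def2-SVP the barrier, counted from the separated molecules, rises by 4.1 kcal/mol; both barriers are in electronic energy in the gas phase. On to the next basis set: from B3LYP-D3(BJ)/def2-SVP to M06-2X/def2-TZVP//B3LYP-D3(BJ)/def2-SVP the barrier, counted from the separated molecules, rises by 5.9 kcal/mol; both barriers are in electronic energy in the gas phase. That leaves the last level: from B3LYP-D3(BJ)/def2-SVP to PBE0-D3(BJ)/def2-SVP//B3LYP-D3(BJ)/def2-SVP the barrier, counted from the separated molecules, falls by 1.9 kcal/mol; both barriers are in electronic energy in the gas phase.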